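Student: How close can somebody come to this cycloaddition's barrier and to its transition state with nothing but the drawn structures?

Let us begin with what the forecaster could see. It had the two reactants and the product as drawn, the list of the bonds that change, the method, the medium and the questions put to it. It had none of the computed numbers: no energy, no length, no bond order, no charge.

The drawing itself says a good deal. Partner A is `COC(=O)[C:1](C#N)=[N+:9]=[N-:3]`, which bears C1, N3 and N9, and partner B is `[CH2:8]=[CH:5][Se]C`, which bears C5 and C8. The whole reaction, with its labels, is `COC(=O)[C:1](C#N)=[N+:9]=[N-:3].C[Se][CH:5]=[CH2:8]>>COC(=O)[C@@:1]1(C#N)[N:9]=[N:3][CH2:8][C@H:5]1[Se]C`. C1 is the diazo carbon, and it bears an ester group and a cyano group. N9 is the inner nitrogen and N3 the terminal one. In the alkene, C5 bears the methylselanyl group and C8 is the methylene end. Two bonds form: C1-C5 closes between the diazo carbon and the selenium-bearing carbon, and N3-C8 closes between the terminal nitrogen and the methylene end. The product has a ring of five atoms.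

Now the reasoning. The forecaster reasoned that the ester group and the cyano group pull electron density away from C1 and, probably mistakenly, that they make it strongly electrophilic; the electrophilic end of such a diazo compound is usually the terminal nitrogen. It reasoned that the lone pairs on selenium push density into the alkene. Such a pairing should bring the barrier under that of an unactivated cycloaddition, in the forecaster's view. The forecaster thought that the groups gathered around the new quaternary centre at C1 would add a slight cost. On the lengths, the forecaster argued that C1-C5 joins what it took, probably wrongly, for the dipole's most electrophilic atom to the selenium-bearing carbon, and that this bond should be the tighter of the two at the saddle point. It expected N3-C8 to stay the longer contact, because on the same premise it judged the terminal nitrogen a weaker electrophile, and because it mistakenly thought C8 only indirectly activated, when donation from selenium makes C8 the alkene's nucleophilic end. The forecaster assumed a strongly exothermic reaction. From that it inferred that the saddle point should come while both new bonds are still long.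

Then to the calculation, starting with geometry. At the saddle point the reacting atoms form a ring of five atoms, with the ester carbonyl group in the s-cis arrangement relative to the C1-N9 bond. The carbon-carbon contact comes out as C1-C5 at 2.35 Å at the transition state, against C1-C5 at 1.56 Å at the product end of the path. The blind forecast of 2.25 Å for C1-C5 at the transition state is 0.10 Å shorter than the calculated value and counts as a hit. The other new bond appears with N3-C8 at 1.99 Å, and the ring it ends in has N3-C8 at 1.47 Å at the product end of the path. For this second distance, the blind forecast of 2.60 Å for N3-C8 at the transition state is 0.61 Å longer than the calculated value.

Lengths tell one part; how much bonding is already there is a separate question. A word on definitions: the charges are IAO charges and the bond orders are of Wiberg's kind, in the IAO basis, at B3LYP-D3(BJ)/def2-SVP. By that measure, the bond order of C1-C5 at the transition state, 0.30, is smaller than that of N3-C8, 0.47. Expressed as progress, C1-C5 has made 32% of its change in bond order at the transition state, and N3-C8 has made 47% of its change in bond order. The alkene bond stands at a C5-C8 bond order of 1.45. Across both new bonds, the two forming bonds have made 40% of their change in bond order on average. As to where the saddle point lies on the path: the blind forecast that the transition state would be early holds: the saddle point is early.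

You may also ask which way the electrons move between the two molecules. Among the frontier orbitals, the gap from the HOMO of partner B to the LUMO of partner A at B3LYP-D3(BJ)/def2-SVP, 2.8 eV, is smaller than the gap from the HOMO of partner A to the LUMO of partner B at B3LYP-D3(BJ)/def2-SVP, 7.6 eV. In the charges, partner A has taken up 0.13 e of charge at the transition state.

Finally the energies, and here a convention is needed: what follows is electronic energy at PBE0-D3(BJ)/def2-TZVP on geometries from B3LYP-D3(BJ)/def2-SVP in the gas phase wherever nothing else is named, with each barrier counted from the complex of the two partners. The optimised end points are joined by a reaction energy in electronic energy between the minima at the two ends of the path at PBE0-D3(BJ)/def2-TZVP//B3LYP-D3(BJ)/def2-SVP in the gas phase that comes to -19.5 kcal/mol. The climb to the saddle point is a 23.2 kcal/mol barrier in electronic energy above the complex of the two partners at PBE0-D3(BJ)/def2-TZVP//B3LYP-D3(BJ)/def2-SVP in the gas phase. On that height, the blind forecast of 10.0 kcal/mol for the barrier in electronic energy above the complex of the two partners at PBE0-D3(BJ)/def2-TZVP//B3LYP-D3(BJ)/def2-SVP in the gas phase lies 13.2 kcal/mol under the calculated value.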